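What has to be known at the start is what is drawn: `C/[CH:3]=[CH:9]/N[CH:2]=[CH2:6].[H][H]>>C[CH2:3][CH:9]1N[CH:2]1[CH3:6]`. The forecaster pictured a single event in which the hydrogen molecule would split and its two atoms would land on the terminal carbons C3 and C6 while the inner carbons C9 and C2 would join. Before that picture is weighed, the drawing needs a careful reading. Partner A is `[H][H]`, which bears Ha and Hb, and partner B is `[CH2:6]=[CH:2]N/[CH:9]=[CH:3]/C`, which bears C2, C3, C6 and C9. Ha ends on C3 and Hb ends on C6. C9 and C2 both carry the nitrogen, so the new C9-C2 bond closes a three-membered ring with it. The Ha-Hb bond is lost, and the C2-C6 and C9-C3 double bonds each drop to a single bond.

The forecaster reasoned that this was a demanding arrangement. It reasoned that the hydrogen molecule would have to stretch while straddling the two ends of the chain. It argued that C9 and C2 would have to come to bonding distance in the same event. The forecaster judged the main cost to be the breaking of the strong Ha-Hb bond along with the rehybridizing of four carbons. The forecaster expected a mildly downhill step with heavy reorganization, and it concluded that the transition state should stand near the middle of the path. It reasoned that the C9-C2 closure would still be fairly long at that point. The forecaster guessed a figure for the barrier from that cost, and it guessed a distance for C6-Hb and another for C9-C2.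

What must be established before any height means anything? One needs to know whether a single saddle point joins these two ends. The calculation locates a single imaginary frequency of 1136i cm-1 there, and the path runs in one stage.

How high is that saddle point? The level is M06-2X/def2-TZVP//B3LYP-D3(BJ)/def2-SVP in the gas phase and the energies are given in electronic energy, unless something else is named; a barrier is counted from the separated molecules. The step faces a 52.7 kcal/mol barrier in electronic energy above the separated molecules at M06-2X/def2-TZVP//B3LYP-D3(BJ)/def2-SVP in the gas phase. The blind forecast of 58.0 kcal/mol for the barrier in electronic energy above the separated molecules at M06-2X/def2-TZVP//B3LYP-D3(BJ)/def2-SVP in the gas phase came out 5.3 kcal/mol too high.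

Next come the distances, beginning with the bond that must break. The Ha-Hb pair starts from an Ha-Hb distance of 0.76 Å at the reactant end of the path and stands at an Ha-Hb distance of 0.94 Å at the transition state. What of the hydrogen arriving on the unsubstituted end? C6-Hb is headed for a C6-Hb distance of 1.10 Å at the product end of the path, and the optimised structure has a C6-Hb distance of 1.55 Å at the transition state. The forecast of 1.45 Å for C6-Hb came out 0.10 Å too short, which counts as a hit. Does the other hydrogen arrive in the same way, on the carbon that carries the methyl group? C3-Ha at the transition state, 1.56 Å, and C6-Hb, 1.55 Å, are about the same, and along the path C6-Hb and C3-Ha change together.

The ring closure remains to be checked. C9-C2 is headed for a C9-C2 distance of 1.49 Å at the product end of the path, and the saddle point has a C9-C2 distance of 1.98 Å at the transition state. The forecast of 2.15 Å for C9-C2 came out 0.17 Å too long.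

Which atoms carry the motion across the saddle point? C6-Hb makes up 37% of the stretching of the four forming and breaking bonds in the imaginary mode, and C3-Ha makes up 35% of the stretching of the four forming and breaking bonds in the imaginary mode. For the remaining two bonds, Ha-Hb makes up 26% of the stretching of the four forming and breaking bonds in the imaginary mode, and C9-C2 makes up 2% of the stretching of the four forming and breaking bonds in the imaginary mode.

Distances between different kinds of atoms need a common scale, and two further measures must be defined. Here, by bond order is meant the Wiberg bond order in the IAO basis, by charge the IAO charge, at B3LYP-D3(BJ)/def2-SVP. Which pair of frontier orbitals stands closer? The gap from the HOMO of partner A to the LUMO of partner B at B3LYP-D3(BJ)/def2-SVP, 12.0 eV, is larger than the gap from the HOMO of partner B to the LUMO of partner A at B3LYP-D3(BJ)/def2-SVP, 7.0 eV. How much charge crosses between the partners? Partner A has given up 0.04 e of charge at the transition state, and partner B has taken up 0.04 e of charge at the transition state. The terminal carbons can be checked one at a time. C6 goes from a charge of -0.39 e on C6 at the reactant end of the path to a charge of -0.35 e on C6 at the transition state, and C3 goes from a charge of -0.21 e on C3 at the reactant end of the path to a charge of -0.18 e on C3 at the transition state.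

What do the bond orders say at the saddle point? The three new bonds show C3-Ha with a bond order of 0.35, C6-Hb with a bond order of 0.36 and C9-C2 with a bond order of 0.39. The Ha-Hb bond stands with Ha-Hb with a bond order of 0.54. The two drawn double bonds appear as C2-C6 with a bond order of 1.50 and C9-C3 with a bond order of 1.48.

Raw bond orders still leave open how far each bond has travelled from its start. On that scale, C3-Ha has made 36% of its change in bond order, and C6-Hb has made 37% of its change in bond order. For the ring closure, C9-C2 has made 39% of its change in bond order. The bond being broken has its own figure: Ha-Hb has made 46% of its change in bond order. Are the three new bonds level with one another? C3-Ha, C6-Hb and C9-C2 are about equally far along at the transition state. The step has a synchronicity of 0.95 at the transition state, and the four forming and breaking bonds have made 40% of their change in bond order on average at the transition state.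

Where on the path does that leave the saddle point? The blind forecast that the transition state would be central does not hold: the saddle point is early.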